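How high is the barrier of this step, `C[N-:7][N+:4]#[C:3]C(F)(F)F.c1cc(C[C:6]#[CH:5])co1>>C[n:7]1[n:4][c:3](C(F)(F)F)[c:6](Cc2ccoc2)[cH:5]1`, and how far does that number differ from one level of theory to the next?

Start with the bonds. Two new bonds have to be made, C3-C6 and N7-C5, and none is drawn as breaking. C3 carries the trifluoromethyl group and N7 carries the methyl group. C6 carries the methylene link to the furan ring, and C5 is the alkyne end with its hydrogen. The triple bonds C3-N4 and C6-C5 of the two reactants end up as bonds of the five-membered ring of the product, which holds N7, N4, C3, C6 and C5.

The step drawn here, read from left to right, is a 1,3-dipolar cycloaddition of a nitrile imine to an alkyne.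

At the saddle point the reacting atoms form a ring of five atoms. That saddle point and the minima on both sides were optimised at B3LYP-D3(BJ)/def2-SVP in the gas phase, and every other level here is a single point on those geometries. Two questions are open. How high is the saddle point above the separated molecules at each level? And what energy belongs to the whole step?

Unless the sentence names something else, read every energy as electronic energy at B3LYP-D3(BJ)/def2-SVP in the gas phase and every barrier as measured from the separated molecules. The optimised saddle point carries a 2.3 kcal/mol barrier in electronic energy above the separated molecules at B3LYP-D3(BJ)/def2-SVP in the gas phase. Across the whole step the calculation finds a reaction energy of -117.8 kcal/mol in electronic energy between the separate, relaxed molecules of the two sides at B3LYP-D3(BJ)/def2-SVP in the gas phase.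

What does the saddle point cost at B3LYP/def2-SVP, which shares its basis set with the level of the geometries? On those geometries the saddle point carries a 10.4 kcal/mol barrier in electronic energy above the separated molecules at B3LYP/def2-SVP//B3LYP-D3(BJ)/def2-SVP in the gas phase. For the whole step the result is a reaction energy of -110.0 kcal/mol in electronic energy between the separate, relaxed molecules of the two sides at B3LYP/def2-SVP//B3LYP-D3(BJ)/def2-SVP in the gas phase. Set against B3LYP-D3(BJ)/def2-SVP, B3LYP/def2-SVP//B3LYP-D3(BJ)/def2-SVP raises the barrier, counted from the separated molecules, by 8.1 kcal/mol; both barriers are in electronic energy in the gas phase.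

Now a different functional and a different basis set: what does M06-2X/6-31G(d) give? The saddle point here carries a 4.5 kcal/mol barrier in electronic energy above the separated molecules at M06-2X/6-31G(d)//B3LYP-D3(BJ)/def2-SVP in the gas phase. The whole step comes to a reaction energy of -123.4 kcal/mol in electronic energy between the separate, relaxed molecules of the two sides at M06-2X/6-31G(d)//B3LYP-D3(BJ)/def2-SVP in the gas phase. Set against B3LYP-D3(BJ)/def2-SVP, M06-2X/6-31G(d)//B3LYP-D3(BJ)/def2-SVP raises the barrier, counted from the separated molecules, by 2.2 kcal/mol; both barriers are in electronic energy in the gas phase.

And what does the saddle point cost at ωB97X-D/def2-TZVP, the last level, with a basis set of its own? On the same geometries the saddle point carries a 9.6 kcal/mol barrier in electronic energy above the separated molecules at ωB97X-D/def2-TZVP//B3LYP-D3(BJ)/def2-SVP in the gas phase. The whole step comes to a reaction energy of -116.6 kcal/mol in electronic energy between the separate, relaxed molecules of the two sides at ωB97X-D/def2-TZVP//B3LYP-D3(BJ)/def2-SVP in the gas phase. Set against B3LYP-D3(BJ)/def2-SVP, ωB97X-D/def2-TZVP//B3LYP-D3(BJ)/def2-SVP raises the barrier, counted from the separated molecules, by 7.3 kcal/mol; both barriers are in electronic energy in the gas phase.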